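Let us put the two molecules on the board and start with what sits where. `C/[N:2]=[N+:1](\C)[N-:3]C(C)=O` is a chain of three nitrogens. N3, at one end, carries the acetyl group and the formal negative charge. N1, in the middle, carries a methyl group and the formal positive charge. N2, at the other end, carries a methyl group too, and N1 and N2 are joined by a double bond as drawn. The partner is propene, `[CH2:6]=[CH:7]C`: C7 carries the methyl group and C6 is the methylene end.

Now we read the product, `CC(=O)[N:3]1[C@H:7](C)[CH2:6][N:2](C)[N:1]1C`. N2 is bonded to C6 and N3 to C7, so a five-membered ring closes, with all three nitrogens and both alkene carbons in it. Two bonds form, N2-C6 and N3-C7. N2-N1 drops to a single bond, and C6-C7 drops to a single bond.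

The transition state of this step has the exo shape. Its geometry and the minima on both sides were optimised at B3LYP-D3(BJ)/def2-SVP, and every other level we meet today is a single point on those structures. So we have two questions for each level. How high is the saddle point above the separated molecules? What energy lies between the two sides of the reaction?

What follows is electronic energy at B3LYP-D3(BJ)/def2-SVP in the gas phase wherever nothing else is named, with each barrier counted from the separated molecules. The calculation finds a 6.5 kcal/mol barrier in electronic energy above the separated molecules at B3LYP-D3(BJ)/def2-SVP in the gas phase. For the two sides of the step we write down a reaction energy of -50.3 kcal/mol in electronic energy between the separate, relaxed molecules of the two sides at B3LYP-D3(BJ)/def2-SVP in the gas phase.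

Now we keep every structure as it stands and put the same two questions again. The step now carries an 8.7 kcal/mol barrier in electronic energy above the separated molecules at M06-2X/6-31G(d)//B3LYP-D3(BJ)/def2-SVP in the gas phase. Between its two sides we have a reaction energy of -58.5 kcal/mol in electronic energy between the separate, relaxed molecules of the two sides at M06-2X/6-31G(d)//B3LYP-D3(BJ)/def2-SVP in the gas phase. Going from B3LYP-D3(BJ)/def2-SVP to M06-2X/6-31G(d)//B3LYP-D3(BJ)/def2-SVP, in electronic energy in the gas phase, raises the barrier, counted from the separated molecules, by 2.2 kcal/mol.

Next on the board comes another single point on those structures. Here the step has a 9.9 kcal/mol barrier in electronic energy above the separated molecules at PBE0-D3(BJ)/def2-TZVP//B3LYP-D3(BJ)/def2-SVP in the gas phase. Its two sides stand at a reaction energy of -50.5 kcal/mol in electronic energy between the separate, relaxed molecules of the two sides at PBE0-D3(BJ)/def2-TZVP//B3LYP-D3(BJ)/def2-SVP in the gas phase. Going from B3LYP-D3(BJ)/def2-SVP to PBE0-D3(BJ)/def2-TZVP//B3LYP-D3(BJ)/def2-SVP, in electronic energy in the gas phase, raises the barrier, counted from the separated molecules, by 3.3 kcal/mol.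

One level remains for us to write up. The calculation has an 11.7 kcal/mol barrier in electronic energy above the separated molecules at ωB97X-D/6-311+G(d,p)//B3LYP-D3(BJ)/def2-SVP in the gas phase. The two sides come to a reaction energy of -53.1 kcal/mol in electronic energy between the separate, relaxed molecules of the two sides at ωB97X-D/6-311+G(d,p)//B3LYP-D3(BJ)/def2-SVP in the gas phase. Going from B3LYP-D3(BJ)/def2-SVP to ωB97X-D/6-311+G(d,p)//B3LYP-D3(BJ)/def2-SVP, in electronic energy in the gas phase, raises the barrier, counted from the separated molecules, by 5.2 kcal/mol.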